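`C[C:5](C)=[S+:8][O-:3].CC(C)(C)C[C:2]#[CH:1]`

I have a partner with a carbon, a sulfur and an oxygen in a row, and a terminal alkyne: which bonds change when they react, and how high is the barrier?

Let us take it slowly, starting from the groups. In the sulfur partner, C5 carries two methyl groups and is double-bonded to S8. S8 bears a positive formal charge and is joined to O3, which bears a negative one. In the alkyne, C1 is the terminal carbon with its one hydrogen, while C2 carries a methylene group, and that methylene leads on to a tert-butyl group. One end of the triple bond therefore has a hydrogen, and the other has a carbon chain. Here is the reaction as drawn: `C[C:5](C)=[S+:8][O-:3].CC(C)(C)C[C:2]#[CH:1]>>CC(C)(C)C[C:2]1=[CH:1][O:3][S:8][C:5]1(C)C`.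

Now read the product ring atom by atom: C2, C1, O3, S8, C5, and back to C2. That makes a ring of five atoms, three from the sulfur partner and two from the alkyne. The two ends of the triple bond differ, so two ways of joining the partners can be drawn; this reaction joins C2 to C5 and C1 to O3. The carbon with the methylene group thus stands beside the carbon with the two methyl groups, and the ring carbon with the hydrogen stands next to oxygen. In the drawn product, C2 and C1 share a double bond, C5 has single bonds to C2 and S8, and S8 is neutral, with single bonds to C5 and O3. The formal charges of the sulfur partner are gone from the drawing. Two bonds form, and none breaks. C5-C2 and O3-C1 form in the same step, and at the transition state the reacting atoms form a ring of five atoms.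

Now to the height of that step.

Each number in a solvent rests on single points at the gas-phase geometries, in electronic energy at B3LYP-D3(BJ)/def2-SVP, and is set against the gas phase; the barrier is counted from the complex of the two partners; up to 0.5 kcal/mol counts as about the same.

The calculation gives this step a barrier of 23.0 kcal/mol in the gas phase.

In the conductor-like model acetonitrile raises the barrier by 1.6 kcal/mol and toluene raises it by 0.9 kcal/mol.

In SMD acetonitrile raises the barrier by 1.5 kcal/mol and toluene raises it by 1.0 kcal/mol.

For each solvent the two continuum models, the conductor-like one and SMD, give barriers within 0.5 kcal/mol of each other.

The hydrogen on C1 and the two methyl groups on C5 stay in place in the product as drawn.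

Charges are IAO charges.

The labelled atoms are C1 and C2 of the triple bond, C5 and S8 of the carbon-sulfur double bond, and O3: C5-C2 and O3-C1 are new bonds, C5-S8 drops to a single bond, and C2-C1 drops to a double bond.

The labelled atoms bear 0.45 e less charge, whatever its sign, at the transition state than at the reactant end of the path.

In every 100 steps computed alike whose labelled atoms bear over 0.10 e less charge, signs aside, at the transition state, acetonitrile in the conductor-like model lowers the barrier in 31, raises it in 34 and leaves it about the same in 35: this step belongs to the 34 with the higher barrier; in SMD acetonitrile raises this step's barrier. A basis as small as def2-SVP describes oxidised sulfur poorly. With the geometries unchanged, a better level, ωB97M-V/def2-TZVP, gives this step a gas-phase barrier of 30.3 kcal/mol.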